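`C[c:7]1[n:3][n:4][n:9](-c2cccc(-c3ccc(Cl)cc3)c2)[n:5]1`

Start with the ring as drawn. It has five members, one carbon and four nitrogens. C7 carries a methyl group and sits between N3 and N5. N9 carries the aryl group, a benzene ring with a para-chlorophenyl ring at its meta position, and N9 sits between N4 and N5. N3 and N4 are bonded to each other and carry no group at all.

The step as drawn is `C[c:7]1[n:3][n:4][n:9](-c2cccc(-c3ccc(Cl)cc3)c2)[n:5]1>>C[C:7]#[N+:5][N-:9]c1cccc(-c2ccc(Cl)cc2)c1.[N:3]#[N:4]`.

The step drawn here, read from left to right, is a loss of dinitrogen from a 2,5-disubstituted tetrazole to a nitrile imine.

Two bonds break, C7-N3 and N9-N4, so N3 and N4 leave as dinitrogen. In the drawn product C7 and N5 are joined by a triple bond, and N9 holds the aryl group and a formal negative charge.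

What should a chemist make of this from the drawing alone? The forecaster reasoned that the barrier would have to pay for the stabilisation that the ring would give up. The forecaster expected a single stage through one transition state. It reasoned that a ring opened at only one bond would be far higher in energy than a path straight to the products. It expected a late transition state since the nitrile imine left behind would itself be reactive. The forecaster expected N9-N4 to lengthen first because it would be the weaker bond and the aryl group on N9 could spread the charge developing there. C7-N3 should then follow, and the methyl group on C7 would give only weak help to the charge developing at C7 and N5.

Now to the calculation: unless something else is named, an energy here is an electronic energy at B3LYP-D3(BJ)/def2-SVP in the gas phase, and a barrier is counted from the minimum at the reactant end of the path. The bond orders are of Wiberg's kind, in the IAO basis.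

Look at C7-N3 and N9-N4 on the climb: 3% into the stretch of the path in which the bonds change, the electronic energy at B3LYP-D3(BJ)/def2-SVP in the gas phase stands at 12.3 kcal/mol above the minimum at the reactant end of the path; C7-N3 is 1.37 Å long (bond order 1.27), N9-N4 is 1.46 Å long (1.13).

Where on the path does the transition state lie? The transition state comes at 60% of the stretch of the path in which the bonds change. The blind forecast that the transition state would be late holds: judged by how far the bond changes have come, the transition state is late.

The step faces a barrier of 39.1 kcal/mol in electronic energy above the minimum at the reactant end of the path at B3LYP-D3(BJ)/def2-SVP in the gas phase, and next to it stands a barrier of 46.6 kcal/mol in electronic energy above the minimum at the reactant end of the path at ωB97M-V/def2-TZVP//B3LYP-D3(BJ)/def2-SVP in the gas phase. On the height of the climb, the blind forecast of 38.0 kcal/mol for the barrier in electronic energy above the minimum at the reactant end of the path at B3LYP-D3(BJ)/def2-SVP in the gas phase was 1.1 kcal/mol too low, which counts as a hit.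

Do C7-N3 and N9-N4 change together or one after the other? The blind forecast that N9-N4 would change before C7-N3 along the path holds: along the path C7-N3 lags behind N9-N4. N9-N4 reaches half of its change at 31% of the stretch of the path in which the bonds change, and C7-N3 reaches half of its change at 54% of that stretch. As for the overall course, the blind forecast that the path would run in one stage holds: along the path the bonds change in one stage.

Then look again at C7-N3 and N9-N4: 99% into the stretch of the path in which the bonds change, the electronic energy at B3LYP-D3(BJ)/def2-SVP in the gas phase stands at 26.2 kcal/mol above the minimum at the reactant end of the path; C7-N3 is 2.44 Å long (bond order 0.07), N9-N4 is 2.50 Å long (0.07).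

At 99% of that stretch the path is not yet at its end: the energy there lies 7.9 kcal/mol above the minimum at the product end of the path. The calculation gives a reaction energy in electronic energy between the minima at the two ends of the path at B3LYP-D3(BJ)/def2-SVP in the gas phase that comes to 18.3 kcal/mol.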